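What is the barrier of this step, when one and the same saddle point can be quoted as several different numbers?

Begin with the drawing: `C1CC[S:5]C1.C1CC[CH:8]([Cl:2])C1>>C1CC[S+:5]([CH:8]2CCCC2)C1.[Cl-:2]`. The molecule `C1CC[S:5]C1` is a five-membered ring with one sulfur atom. S5 carries no hydrogen, and a methylene group stands on each side of it. The molecule `[Cl:2][CH:8]1CCCC1` is a five-membered carbon ring with one chlorine substituent. C8 carries Cl2 and one hydrogen, and two ring methylene groups flank it. Two bonds change: S5-C8 forms and C8-Cl2 breaks. On the right, S5 has a positive formal charge and three bonds to carbon, and Cl2 stands alone as an anion.

As drawn, from left to right, this step is a bimolecular alkylation of a sulfide by an alkyl halide to a sulfonium salt.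

From these structures alone, a forecaster could reason toward a height for the climb. The forecaster reasoned that a secondary ring carbon would be harder to reach from the side opposite the chlorine than a primary carbon. It expected the carbon-chlorine bond to need considerable stretching. The forecaster concluded that a neutral sulfur nucleophile would face a barrier above that of simple primary alkyl chlorides. For the end of the step, the forecaster reasoned that turning two neutral molecules into two ions would be unfavourable in electronic energy. It expected the secondary carbon to make matters somewhat worse than in a primary case, and it guessed that the step would end uphill.

Before any number, notice what your question leaves open: the kind of energy, the starting point, the level and the medium. Unless something else is named, an energy here is an electronic energy at ωB97M-V/def2-TZVP on geometries from B3LYP-D3(BJ)/ma-def2-SVP (with p functions on hydrogen) in a conductor-like polarizable continuum model of acetonitrile, and a barrier is counted from the separated molecules; the geometries were optimised in that medium too. For the saddle point of this step, the calculation finds a barrier of 20.8 kcal/mol in electronic energy above the separated molecules at ωB97M-V/def2-TZVP//B3LYP-D3(BJ)/ma-def2-SVP (with p functions on hydrogen) in a conductor-like polarizable continuum model of acetonitrile. The blind forecast of 26.0 kcal/mol for the barrier in electronic energy above the separated molecules at ωB97M-V/def2-TZVP//B3LYP-D3(BJ)/ma-def2-SVP (with p functions on hydrogen) in a conductor-like polarizable continuum model of acetonitrile lies 5.2 kcal/mol over the calculated value.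

Every number from here on belongs to that same saddle point, and only the bookkeeping changes. Take the kinds of energy one at a time. Zero-point energy is the vibrational energy that a molecule retains even in its lowest state. With that term included, the saddle point stands at a barrier of 20.2 kcal/mol in electronic energy with zero-point energy above the separated molecules at ωB97M-V/def2-TZVP//B3LYP-D3(BJ)/ma-def2-SVP (with p functions on hydrogen) in a conductor-like polarizable continuum model of acetonitrile. Enthalpy is the next kind, with a barrier of 20.6 kcal/mol in enthalpy above the separated molecules at ωB97M-V/def2-TZVP//B3LYP-D3(BJ)/ma-def2-SVP (with p functions on hydrogen) in a conductor-like polarizable continuum model of acetonitrile. Free energy brings a barrier of 30.5 kcal/mol in free energy (harmonic, 1 atm) above the separated molecules at ωB97M-V/def2-TZVP//B3LYP-D3(BJ)/ma-def2-SVP (with p functions on hydrogen) in a conductor-like polarizable continuum model of acetonitrile. The treatment of the low modes is a further choice, and it yields a barrier of 32.0 kcal/mol in free energy (low modes after Grimme, 1 atm) above the separated molecules at ωB97M-V/def2-TZVP//B3LYP-D3(BJ)/ma-def2-SVP (with p functions on hydrogen) in a conductor-like polarizable continuum model of acetonitrile. The standard state is the last choice on this list. For the harmonic treatment, that choice gives a barrier of 28.6 kcal/mol in free energy (harmonic, 1 M) above the separated molecules at ωB97M-V/def2-TZVP//B3LYP-D3(BJ)/ma-def2-SVP (with p functions on hydrogen) in a conductor-like polarizable continuum model of acetonitrile. For the treatment after Grimme, it gives a barrier of 30.1 kcal/mol in free energy (low modes after Grimme, 1 M) above the separated molecules at ωB97M-V/def2-TZVP//B3LYP-D3(BJ)/ma-def2-SVP (with p functions on hydrogen) in a conductor-like polarizable continuum model of acetonitrile.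

Now go back to the bare electronic energy, keep the structures fixed and change the method instead. On the geometries optimised at B3LYP-D3(BJ)/ma-def2-SVP (with p functions on hydrogen), the saddle point's and those of the minima on both sides, the barrier in electronic energy above the separated molecules in a conductor-like polarizable continuum model of acetonitrile comes to 11.2 kcal/mol at B3LYP-D3(BJ)/ma-def2-SVP (with p functions on hydrogen), 14.5 kcal/mol at B3LYP-D3(BJ)/def2-TZVP, 22.2 kcal/mol at M06-2X/def2-TZVP, 20.7 kcal/mol at ωB97X-D/def2-TZVP and 20.8 kcal/mol at ωB97M-V/def2-TZVP.

That leaves the question of where the step leads. The path ends with a reaction energy of -5.3 kcal/mol in electronic energy between the minima at the two ends of the path at ωB97M-V/def2-TZVP//B3LYP-D3(BJ)/ma-def2-SVP (with p functions on hydrogen) in a conductor-like polarizable continuum model of acetonitrile. The geometry's own method assigns a reaction energy of -9.0 kcal/mol in electronic energy between the minima at the two ends of the path at B3LYP-D3(BJ)/ma-def2-SVP (with p functions on hydrogen) in a conductor-like polarizable continuum model of acetonitrile. The step also shows a reaction energy of -1.5 kcal/mol in electronic energy between the separate, relaxed molecules of the two sides at ωB97M-V/def2-TZVP//B3LYP-D3(BJ)/ma-def2-SVP (with p functions on hydrogen) in a conductor-like polarizable continuum model of acetonitrile. The blind forecast of 5.0 kcal/mol for the reaction energy in electronic energy between the separate, relaxed molecules of the two sides at ωB97M-V/def2-TZVP//B3LYP-D3(BJ)/ma-def2-SVP (with p functions on hydrogen) in a conductor-like polarizable continuum model of acetonitrile lies 6.5 kcal/mol over the calculated value.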